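Nitro member: `O=[N+]([O-])[C:7]1=[CH:3][C@@H:4]2O[C@H:2]1[CH:9]=[CH:6]2>>O=[N+]([O-])[c:7]1[cH:3][cH:4]o[cH:2]1.[CH:6]#[CH:9]`

3,5-difluorophenyl member: `Fc1cc(F)cc([C:7]2=[CH:3][C@@H:4]3O[C@H:2]2[CH:9]=[CH:6]3)c1>>Fc1cc(F)cc(-[c:7]2[cH:3][cH:4]o[cH:2]2)c1.[CH:6]#[CH:9]`

Read from left to right, both reactions drawn here are of one class: each is a retro-Diels-Alder loss of an alkyne from a 7-oxanorbornadiene to a furan.

Same in both: a bicyclic core of six ring carbons and one bridging oxygen. C2 and C4 are the bridgeheads, each bonded to that oxygen. Two carbon bridges run between them: C7 and C3, joined by the C3-C7 double bond, and C9 and C6, joined by the C9-C6 double bond.

The bond changes are also shared. C4-C6 and C2-C9 break, and no bond forms between atoms that start out unbonded. Both carbon-oxygen bonds stay in place. On the side that keeps the oxygen, C4-C3 rises to a double bond, C7-C2 rises to a double bond, and C3-C7 drops to a single bond. On the other side, C9-C6 becomes a triple bond.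

The one thing that changes is the group on C7. The nitro member has a nitro group there, attached through its nitrogen. The 3,5-difluorophenyl member has a benzene ring there, attached through a ring carbon and carrying two fluorines. C7 is at neither end of a breaking bond, but it sits right next to C2, which loses C2-C9.

Products: each member gives acetylene, from C6 and C9, and a furan with its group still on C7. The furan ring has five atoms, one of them the former bridging oxygen.

At 1.0 kcal/mol or less a gap counts as too close to call; the kind of energy and the level stay the same throughout: electronic energy, at B3LYP-D3(BJ)/def2-SVP; the energies in both media rest on the geometries optimised in the gas phase; for either member a barrier is the height above the reactant at its lowest located minimum.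

The nitro member comes to a barrier of 35.5 kcal/mol in the gas phase, the 3,5-difluorophenyl member to one of 36.8 kcal/mol; the nitro member's is the lower by 1.3 kcal/mol.

In a conductor-like polarizable continuum model of acetonitrile one finds a barrier of 35.6 kcal/mol for the nitro member and of 36.9 kcal/mol for the 3,5-difluorophenyl member; the gap is 1.3 kcal/mol, and the lower barrier is the nitro member's.

Set against the gas phase, the conductor-like model of acetonitrile moves the nitro member's barrier by +0.1 kcal/mol and the 3,5-difluorophenyl member's by +0.1 kcal/mol: taken as the 3,5-difluorophenyl member's barrier less the nitro member's, the gap is +1.3 kcal/mol before the change and after, no move to the tenth.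

For the 202 pairs counted in this class, which 157 reactions make up, the sizes of the moves have these medians: 0.2 kcal/mol for a barrier, 0.3 kcal/mol for a gap; for eight of ten gaps the move is 0.5 kcal/mol or less; where the gap is called in the gas phase, in 95 pairs, the order holds in the conductor-like model of acetonitrile in 90, turns in none and is too close to call in 5; the count holds this pair too.

Where a further pair of the class comes in, take the gap in the gas phase as the estimate of the gap in the conductor-like model of acetonitrile, usually to within 0.5 kcal/mol; a barrier by itself moves by 0.2 kcal/mol in the median, no further than a gap (0.3 kcal/mol); how true the continuum model is lies outside these numbers.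

For this pair the gap's move is 0.0 kcal/mol: within the 0.5 kcal/mol of eight in ten; the order of the two holds, with the nitro member the lower in the gas phase as in the conductor-like model of acetonitrile.

How often such an estimate holds was counted on some computed cases of the class; for further cases it may hold less often.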